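Here is your step, and I want you to read the groups off it: `CC[C:6](/[CH:8]=[N:2]/c1cc(F)cc(F)c1)=[N+:1]=[N-:5]>>CC[c:6]1[cH:8][n:2](-c2cc(F)cc(F)c2)[n:5][n:1]1`. As drawn, from left to right, this step is a ring closure of an alpha-diazoimine to a 1,2,3-triazole.

What sits on C6? An ethyl group, the diazo unit and C8, which carries one hydrogen. C6 has a double bond to N1, and N1 has a double bond to the terminal nitrogen N5. Where are the formal charges? Plus on N1, minus on N5. And what sits next to C6? C8 has a double bond to N2, the imine nitrogen, and N2 carries a phenyl ring with two fluorine atoms, each meta to the point of attachment. Now trace the open chain: N5, N1, C6, C8, N2. Its two ends are N5 and N2. Which bond must form? N2-N5, the one new bond as drawn, joining those two ends. What do you get? A five-membered ring of C6, C8, N2, N5 and N1, with no formal charges left. Draw that ring with alternating bonds, and N2-C8 and C6-N1 drop to single bonds, while C8-C6 rises to a double bond. N2 now bears three single bonds, to C8, to N5 and to the fluorinated phenyl ring.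

B3LYP-D3(BJ)/def2-SVP, gas phase, for energies, geometries and harmonic frequencies alike; in this class one molecule passes through the saddle point, and both barriers count from the minimum at the reactant end of the path. To the electronic barrier is added the change in zero-point energy, the energy that a molecule's vibrations keep even at absolute zero. This step has an electronic barrier of 7.2 kcal/mol; with zero-point energy it stands at 6.9 kcal/mol: a correction of -0.3 kcal/mol. The class is counted over 39 steps: their median correction is -0.2 kcal/mol, and four in five of them fall between -0.3 kcal/mol and -0.1 kcal/mol; the step told here lies at the lower end of that range. Take 0.2 kcal/mol off a further step's electronic barrier to estimate its barrier with zero-point energy; of the class's counted steps at least four in five lay within the margin, 0.1 kcal/mol. 7.2 kcal/mol less 0.2 kcal/mol leaves 7.0 kcal/mol; computed: 6.9 kcal/mol; the gap, 0.1 kcal/mol, lies inside the margin.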